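In the reaction `[CH:2]#[N+:8][O-:7].COC(=O)[C:3](Cl)=[CH2:1]>>COC(=O)[C@:3]1(Cl)[O:7][N:8]=[CH:2][CH2:1]1`, the alkene carbon C3 carries a chlorine atom and a methyl ester group, and its double-bond neighbour C1 is a methylene end with two hydrogens. The other partner is a nitrile oxide, a chain of three atoms: C2, which bears one hydrogen and a triple bond to N8; then N8, with a formal positive charge; then O7, with a formal negative charge. No other group stands on this chain, so its two ends are a carbon with a single hydrogen and a terminal oxygen. The two alkene carbons differ in what they carry: C3 has two groups beside the double bond, and C1 has only hydrogens. Each end of the chain can take up one new bond to one alkene carbon, and three chain atoms with two alkene atoms close a ring of five. Two pairings of the ends can be written. The product as drawn has the pairing in which C2 is joined to C1 and O7 to C3. Going round that ring, one meets C3, O7, N8, C2 and C1, and then C3 again. The oxygen now links N8 to the substituted carbon, and C1 is a ring methylene between C2 and C3. C3, which held three neighbours, now holds four different ones: the chlorine atom, the ester carbon, O7 and C1. It is thus a stereocentre, drawn in one configuration. The formal charges on N8 and O7 are gone in the product, and N8 has a double bond to C2 and a single bond to O7. The chlorine atom and the ester group keep their bonds to C3. At the transition state of this step the ester carbonyl group is s-cis to the reacting C1-C3 double bond, and the reacting atoms form a ring of five atoms.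

No structure was relaxed in a solvent: each number there rests on single points at the gas-phase geometries and is set against the gas phase; energies are electronic, at B3LYP-D3(BJ)/def2-SVP, the barrier counted from the complex of the two partners; 0.5 kcal/mol or less counts as about the same. The calculation gives a barrier of 12.7 kcal/mol in the gas phase. The conductor-like model lowers the barrier by 0.4 kcal/mol in acetonitrile and lowers it by 0.1 kcal/mol in toluene: both count as about the same as in the gas phase. SMD lowers the barrier by 0.9 kcal/mol in acetonitrile and lowers it by 0.4 kcal/mol in toluene: the second counts as about the same as in the gas phase. Which of the two continuum models is used, the conductor-like one or SMD, moves the barrier by no more than 0.5 kcal/mol for either solvent. By charge is meant the IAO charge. The labelled atoms are C2, N8 and O7 of the nitrile oxide and C1 and C3 of the alkene: at them C2-C1 and O7-C3 form, C1-C3 drops to a single bond, and C2-N8 drops from a triple to a double bond. The labelled atoms bear 0.20 e less charge, whatever its sign, at the transition state than at the reactant end of the path. Take 100 steps computed alike whose labelled atoms bear over 0.10 e less charge, signs aside, at the transition state: acetonitrile in the conductor-like model lowers the barrier in 31 of them, leaves it about the same in 36 and raises it in 33; this step is among the 36 with about the same barrier; in SMD acetonitrile lowers this step's barrier.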